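The forecaster's first thought on seeing `Cc1c[n:1][n:3](C)[cH:7]1` next to `CC1=[C-:7][NH+:3](C)[N:1]=C1` would be that we have a hydrogen hopping between two neighbours in a ring. Let us draw what the structures show. C7 carries H7 on the left. On the right the former H7 sits on N3, the nitrogen that already bears a methyl group. So C7-H7 breaks and N3-H7 forms, and the product is drawn with a negative formal charge on C7 and a positive one on N3. C7 and N3 are directly bonded, so the three reacting atoms make a ring of three at the saddle point.

Now the reasoning of the forecaster, before we write any number on the board. The forecaster reasoned that the product should lie well above the starting ring in energy. It reasoned that H7 would have to bridge two atoms that are already bonded to each other, and that both partial bonds to it would be short and bent. The forecaster thought that the lone pair on N3 would be poorly available to take up the hydrogen. It thought that no neighbouring group could carry the hydrogen across. From all this the forecaster expected a very costly climb. The forecaster expected a late transition state, and it expected the breaking bond to be stretched markedly with the forming bond the shorter of the two.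

What does the geometry look like? We start from C7-H7 at 1.09 Å at the reactant end of the path. The calculation then gives N3-H7 at 1.19 Å and C7-H7 at 1.40 Å at the transition state, and the path ends with N3-H7 at 1.03 Å at the product end of the path. The saddle point carries a single imaginary frequency of 1393i cm-1, and within that mode C7-H7 makes up 55% of the stretching of the two forming and breaking bonds in the imaginary mode.

How far have the two bonds gone? One word on terms before we answer: by bond order is meant the Wiberg bond order in the IAO basis, by charge the IAO charge. The calculation gives a bond order of 0.50 for N3-H7 at the transition state and a bond order of 0.35 for C7-H7. On average, the two forming and breaking bonds have made 61% of their change in bond order on average. As for the pair of them, at the transition state, C7-H7 and N3-H7 are about equally far along, and the path runs in one stage. The charges belong on the board too: the calculation gives a charge of -0.12 e on C7 at the reactant end of the path and then a charge of -0.32 e on C7 at the transition state. For the hydrogen we write a charge of 0.14 e on H7 at the reactant end of the path and then a charge of 0.28 e on H7 at the transition state.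

Now we need the energies, and a convention for them: what follows is electronic energy at B3LYP-D3(BJ)/def2-SVP in the gas phase wherever nothing else is named, with each barrier counted from the minimum at the reactant end of the path. The calculation gives a reaction energy of 74.8 kcal/mol in electronic energy between the minima at the two ends of the path at B3LYP-D3(BJ)/def2-SVP in the gas phase. For the height of the saddle point, on this one geometry the barrier in electronic energy above the minimum at the reactant end of the path in the gas phase comes to 86.6 kcal/mol at M06-2X/def2-TZVP, 85.5 kcal/mol at ωB97M-V/def2-TZVP and 89.4 kcal/mol at B3LYP-D3(BJ)/def2-SVP.

We go through the guesses one by one. On the look of the saddle point: the blind forecast that the transition state would be late holds: this is a late transition state. On the bond being made: the blind forecast of 1.28 Å for N3-H7 at the transition state came out 0.09 Å too long, which counts as a hit. On the bond being given up: the forecast of 1.34 Å for C7-H7 came out 0.06 Å too short, which counts as a hit. On the height: the blind forecast of 72.0 kcal/mol for the barrier in electronic energy above the minimum at the reactant end of the path at B3LYP-D3(BJ)/def2-SVP in the gas phase came out 17.4 kcal/mol too low.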